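`C[C@@:8]1([CH:5]=O)[CH:6]=[CH:3][CH:9]=[C:4]1Cl>>C[C:8]1=[C:4](Cl)[CH:9]=[CH:3][C@H:6]1[CH:5]=O`

`C[C@:8]1([CH:5]=O)[CH:6]=[CH:3][CH:9]=[C:4]1c1ccoc1>>C[C:8]1=[C:4](c2ccoc2)[CH:9]=[CH:3][C@@H:6]1[CH:5]=O`

As drawn, from left to right, either reaction is a [1,5]-sigmatropic shift of an acyl group around a cyclopentadiene ring.

The single change between the two structures is the group on C4: a chlorine atom in the chloro member, a 3-furyl group in the 3-furyl member. In both reactants the ring is a five-membered carbon ring, with C8, C6, C3, C9 and C4 in sequence, and C8 is its saturated carbon, bearing a methyl group and the formyl group whose carbon is C5. The same bonds change in both reactions. C5-C6 forms and C5-C8 breaks, so the formyl group passes from C8 to the neighbouring ring carbon C6. Within the ring, C8-C4 and C3-C9 each rise to a double bond, while C6-C3 and C9-C4 each drop to a single bond. The varied group stands on a ring carbon that is neither end of the bond that forms or the bond that breaks. C4 is directly bonded to C8, so the group sits next to a reacting atom, and C8 lies between C4 and C6. Each product is again a cyclopentadiene: C6 is now the saturated carbon, bearing a hydrogen and the formyl group, C8 bears the methyl group, and C4 keeps the chlorine atom or the 3-furyl group.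

The barriers are told at B3LYP-D3(BJ)/def2-SVP, in the gas phase, all of them; the geometries come from B3LYP-D3(BJ)/def2-SVP for both kinds of energy, the harmonic frequencies from the same level; the two barriers have one kind of zero: the reactant at its lowest located minimum; which barrier is the lower is said only for gaps over 1.0 kcal/mol; for the free energies every molecule counts as an ideal gas at 1 atm and 298.15 K.

In electronic energy the barrier is 14.0 kcal/mol for the chloro member and 16.5 kcal/mol for the 3-furyl member: the chloro member has the lower one, by 2.5 kcal/mol.

In free energy one finds a barrier of 13.7 kcal/mol for the chloro member and of 15.8 kcal/mol for the 3-furyl member; the gap is 2.1 kcal/mol, and the lower barrier is the chloro member's.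

Going from electronic energy to free energy, the barrier of the chloro member moves by -0.3 kcal/mol, that of the 3-furyl member by -0.7 kcal/mol: the gap (the 3-furyl member's barrier less the chloro member's) goes from +2.5 kcal/mol to +2.1 kcal/mol and so moves by 0.4 kcal/mol.

Across 155 counted pairs of 129 reactions in this class, the sizes of the moves have these medians: 0.6 kcal/mol for a barrier, 0.5 kcal/mol for a gap; for eight of ten gaps the move is 1.0 kcal/mol or less; the order that is called in electronic energy, in 65 pairs, stands in free energy in 55, is turned round in none and is too close to call in 10; this pair is one of those counted.

Turning to a further pair of the class, take the gap in electronic energy as the estimate of the gap in free energy, usually to within 1.0 kcal/mol; a single barrier moves further, though by less than twice as much: 0.6 kcal/mol in the median against 0.5 kcal/mol; what is counted is how the change of the kind of energy carries through a pair, not the error of the harmonic treatment.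

The gap of this pair moves by 0.4 kcal/mol, which lies within the 1.0 kcal/mol of eight in ten; the order of the two holds, with the chloro member the lower in electronic energy as in free energy.

How often such an estimate holds was counted on some computed cases of the class; for further cases it may hold less often.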